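`C=C[C:8]#[N+:1][O-:3].C/[N:6]=[CH:9]/CC(F)(F)F`

We have one change on the board: the group on C8 is vinyl in one member and hydrogen in the other. The vinyl member runs as `C=C[C:8]#[N+:1][O-:3].C/[N:6]=[CH:9]/CC(F)(F)F>>C=C[C:8]1=[N:1][O:3][C@@H:9](CC(F)(F)F)[N:6]1C`. The hydrogen member starts from `[CH:8]#[N+:1][O-:3]` and meets the same partner, `C/[N:6]=[CH:9]/CC(F)(F)F`. Let us read the drawing. C8-N6 forms, O3-C9 forms, C8-N1 drops from a triple to a double bond, and N6-C9 drops to a single bond. A five-membered ring closes, made of C8, N1, O3, C9 and N6. The varied group sits directly on C8, an atom that gains a bond in this step. That leaves us with some open questions. What does the swap at C8 do to the barrier? What happens at each of the two new bonds? How evenly do they form, and where does the step end?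

Energies need a convention before we go on. Unless something else is named, an energy here is an electronic energy at ωB97M-V/def2-TZVP on geometries from B3LYP-D3(BJ)/def2-SVP in the gas phase, and a barrier is counted from the separated molecules. Now we can take the barrier, and in the calculation, going from the hydrogen member to the vinyl member lowers the barrier in electronic energy above the separated molecules at ωB97M-V/def2-TZVP//B3LYP-D3(BJ)/def2-SVP in the gas phase by 4.3 kcal/mol, from 13.1 kcal/mol to 8.8 kcal/mol.

Next we look at the two transition states, one bond at a time, and we need a measure for how far a bond has come: the bond orders are of Wiberg's kind, in the IAO basis, at B3LYP-D3(BJ)/def2-SVP. We start at C8, the atom that carries the change, with the new bond C8-N6. The optimised structures show that C8-N6 at the transition state of the vinyl member, 2.04 Å, is longer than that bond at the transition state of the hydrogen member, 2.00 Å. The other new bond joins O3 to C9, and O3 stands two bonds away from C8. Here the calculation finds that O3-C9 at the transition state of the vinyl member, 2.45 Å, is shorter than that bond at the transition state of the hydrogen member, 2.53 Å.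

How far have the two forming bonds come in bond order, taken as a pair? The mean share of their change in bond order that the two forming bonds have made at the transition state of the hydrogen member, 23%, and that at the transition state of the vinyl member, 23%, are about the same. As for the position on the path, the transition state is early in both members. And how evenly do the two bonds change? The synchronicity at the transition state of the hydrogen member, 0.66, is smaller than that at the transition state of the vinyl member, 0.72.

Now we go to the end of the step, the closed ring in each member. For the energy of that step, the reaction energy in electronic energy between the separate, relaxed molecules of the two sides at ωB97M-V/def2-TZVP//B3LYP-D3(BJ)/def2-SVP in the gas phase for the hydrogen member, -44.5 kcal/mol, and that for the vinyl member, -45.1 kcal/mol, are about the same.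

Does the barrier go along with a distance at the transition state?

In this pair the lower barrier in electronic energy above the separated molecules at ωB97M-V/def2-TZVP//B3LYP-D3(BJ)/def2-SVP in the gas phase goes with the shorter O3-C9 distance at the transition state.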